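Question: in the step `C[C:4](C)=[S+:5][O-:3].COC[C:6](C(=O)OC)=[CH2:2]>>COC[C@@:6]1(C(=O)OC)[O:3][S:5][C:4](C)(C)[CH2:2]1`, which bonds change between which labelled atoms, and what barrier does the step have?

Two methyl groups sit on C4 of the sulfine `C[C:4](C)=[S+:5][O-:3]`. Next to C4 stands S5, which is double-bonded to C4, singly bonded to O3 and carries the formal positive charge; O3 carries the formal negative charge. In the alkene `[CH2:2]=[C:6](COC)C(=O)OC`, C6 bears a methoxymethyl group and a methyl ester group, while C2 is a methylene end with two hydrogens. The step drawn here, read from left to right, is a 1,3-dipolar cycloaddition of a sulfine (a thiocarbonyl oxide) to an alkene.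

The sulfine brings three reacting atoms, C4, S5 and O3, and the alkene brings two, C2 and C6. Two bonds form. C4-C2 joins the carbon with the two methyl groups to the methylene end of the alkene, and O3-C6 joins the oxygen of the sulfine to the carbon with the ester group. C4-S5 drops to a single bond, and C2-C6 drops to a single bond. S5-O3 is drawn as a single bond on both sides of the arrow. No bond is drawn as breaking, and every atom of the two reactants stays in the product. At the saddle point the five reacting atoms form a ring, and the transition state is exo, with the ester carbonyl group s-cis to the reacting C2-C6 double bond.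

The product `COC[C@:6]1(C(=O)OC)[CH2:2][C:4](C)(C)[S:5][O:3]1` holds a new five-membered ring, whose members run C6, O3, S5, C4, C2, with sulfur and oxygen adjacent. S5 and O3 now carry no formal charge. C4 bears its two methyl groups, S5 and C2, and C6 bears O3, C2, the methoxymethyl group and the ester group, as a stereocentre drawn with one configuration.

Barriers from the separated molecules, in electronic energy, in the gas phase, on geometries optimised at B3LYP-D3(BJ)/def2-SVP. The barrier of this step: 19.2 kcal/mol at B3LYP/def2-SVP; 7.2 kcal/mol at B3LYP-D3(BJ)/def2-SVP; the move, -12.0 kcal/mol. For that change the class's median is -10.3 kcal/mol over 423 steps computed alike; eight of ten lie between -12.4 kcal/mol and -8.1 kcal/mol; this step lies inside that span. Add the class's median to a barrier at B3LYP/def2-SVP: in eight of ten or more of these steps the sum lay within 2.2 kcal/mol of the barrier at B3LYP-D3(BJ)/def2-SVP; on a next step of the class allow for as much. For this step too the sum came within the allowance: 8.9 kcal/mol, 1.7 kcal/mol from its barrier at B3LYP-D3(BJ)/def2-SVP. Oxidised sulfur needs a larger basis than def2-SVP. B3LYP-D3(BJ)/def2-SVP puts this step's barrier too low: on the same geometries ωB97M-V/def2-TZVP gives 18.5 kcal/mol.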